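The bonds to be made and broken are read from the labelled reaction `CNC(=O)[C@H]1C[C@@H:3]2[CH:8]=[CH:1][C@@:4]1(C(=O)OC)[C:7](=O)[O:2]2>>CNC(=O)[C@H]1C[CH:3]=[CH:8][CH:1]=[C:4]1C(=O)OC.O=[C:7]=[O:2]`. As drawn, from left to right, this step is a retro-Diels-Alder loss of carbon dioxide from the bicyclic adduct of a 2-pyrone and an alkene. Two bonds break, C4-C7 and C3-O2, and no pair of atoms that stands apart on the left is joined on the right. The reactant is a bicyclic lactone. Its carbocycle has six members: C3, C8, C1, C4, a ring carbon bearing the methylamide group and one hydrogen, and a methylene carbon linking that ring carbon to C3. The lactone unit bridges C3 and C4 across this ring: C7, which carries a carbonyl oxygen, is bonded to C4 and to O2, and O2 is bonded to C3. C8 and C1 share the one carbon-carbon double bond of the reactant, and each bears one hydrogen. C3 bears one hydrogen as well, and C4 carries the methyl ester group. Two molecules stand on the right. One is carbon dioxide, built from C7, O2 and the carbonyl oxygen of the lactone; O2-C7 rises to a double bond. The other is a cyclohexadiene whose ring holds C3, C8, C1 and C4. In that ring C4-C1 rises to a double bond, C8-C3 rises to a double bond, and C1-C8 drops to a single bond. C3 and C4 are stereocentres on the left and doubly bonded ring carbons on the right. One set of geometries, optimised at B3LYP-D3(BJ)/def2-SVP, serves both levels; by reaction energy is meant the difference between the separate, relaxed molecules of the two sides; all energies are electronic energies in the gas phase. This step's reaction energy is -19.8 kcal/mol at B3LYP/def2-SVP and -12.8 kcal/mol at B3LYP-D3(BJ)/def2-SVP; that is a shift of +7.0 kcal/mol. In this class, with 384 steps counted, the median shift is +6.2 kcal/mol and eight of ten fall between +5.5 kcal/mol and +7.2 kcal/mol; this step, one of those counted, lies inside that span. With a further step of this class in hand, add 6.2 kcal/mol to its reaction energy at B3LYP/def2-SVP to estimate the one at B3LYP-D3(BJ)/def2-SVP, usually to within 1.0 kcal/mol (how far the span above reaches from its median); the margin is on the shift between the two levels alone, not on how accurate either level is. This step by the rule: -19.8 kcal/mol plus 6.2 kcal/mol comes to -13.6 kcal/mol, against -12.8 kcal/mol at B3LYP-D3(BJ)/def2-SVP; the difference, 0.8 kcal/mol, is inside the margin.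

How often such an estimate holds was counted on some computed cases of the class; for further cases it may hold less often.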